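The reactant side holds two molecules, `C[Si](C)(C)[N:3]=[N+:4]=[N-:7]` and `C[C:6](C=O)=[CH2:2]`: an azide whose inner nitrogen carries a trimethylsilyl group, and an alkene with a methyl group and an aldehyde group on one carbon and a methylene end at the other. In the product `C[Si](C)(C)[N:3]1[N:4]=[N:7][CH2:2][C@:6]1(C)C=O` a five-membered ring has closed, and the bonds that form are N3-C6 and N7-C2. For the azide and the alkene, at the reactant end of the path the two partners lie side by side in one complex.

Reactant end of the path, transition state, product end: in that order, the labelled atoms' IAO charges, at B3LYP-D3(BJ)/def2-SVP, in e: N3 -0.53, -0.42, -0.37; N4 0.34, 0.19, -0.02; N7 -0.24, -0.19, -0.19; C6 -0.01, 0.00, 0.06; C2 -0.25, -0.26, -0.17. N4 is the central nitrogen of the azide, drawn with a formal positive charge between N3 and N7, and the largest shift toward negative charge among the labelled atoms on the way to the transition state is N4's: 0.15 e. N3 is the nitrogen bonded to silicon, the azide end that meets the substituted alkene carbon, and on the way to the transition state N3 has become more positive by 0.11 e: the largest such shift among the labelled atoms.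

Bond by bond, the Wiberg order (IAO basis, at B3LYP-D3(BJ)/def2-SVP) at the reactant end of the path, the transition state, the product end: N3-C6 0.00, 0.31, 0.94; N7-C2 0.00, 0.49, 0.99; N3-N4 1.58, 1.49, 1.16; C6-C2 1.83, 1.40, 0.96; N4-N7 2.27, 1.99, 1.81. N7 is the terminal azide nitrogen and C2 the methylene end of the alkene, while C6 bears the methyl and aldehyde groups; among the bonds that form or break the one furthest along at the transition state is N7-C2, which forms, at 49% of its change in bond order; the one least far along is N3-C6, which forms, at 33%. Over the bonds that form or break (N3-C6 and N7-C2), and not over those that only change their order, the synchronicity at the transition state comes to 0.81; at 1 all of them would have gone through the same share of their change in bond order. The Wiberg orders of an atom's own changing bonds, summed at the reactant end of the path, then at the transition state, then at the product end: N4 (N3-N4 and N4-N7): 3.85, 3.48, 2.97, with a value at the transition state that is neither its lowest nor its highest by as much as 0.10; N3 (N3-C6 and N3-N4): 1.58, 1.80, 2.10, with a value at the transition state that is neither its lowest nor its highest by as much as 0.10. For the ring closure of the silyl azide onto the alkene the calculation gives a barrier in electronic energy above the separated molecules at ωB97M-V/def2-TZVP//B3LYP-D3(BJ)/def2-SVP in the gas phase that comes to 20.0 kcal/mol.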